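How high is the barrier of this rearrangement, and where do we start counting it?

Start with the drawing, `CCC/[CH:4]=[CH:3]/[O:2][CH2:7][C:6]#[CH:9]>>CCC[C@H:4]([CH:9]=[C:6]=[CH2:7])[CH:3]=[O:2]`. On the left, C4 carries a propyl group and a double bond to C3, and C3 is bonded to O2. O2 holds the methylene carbon C7, C7 is attached to C6, and C6 has a triple bond to the terminal carbon C9. Reading across the arrow, O2-C7 breaks, C4-C9 forms, C3-O2 rises to a double bond, C4-C3 drops to a single bond, C7-C6 rises to a double bond and C6-C9 drops to a double bond. On the right, C3 is an aldehyde carbon, and C9, C6 and C7 make up an allene on C4. At the transition state the reacting atoms form a ring of six atoms.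

As drawn, from left to right, this step is a propargyl Claisen-type [3,3]-sigmatropic rearrangement to an allene.

What might one expect from these structures alone? The forecaster thought the propyl group on C4 would slightly stabilise partial positive character at that vinyl end, but probably mistook the polarity, as C4 is the electron-rich end of the vinyl ether. It reasoned that bending the linear alkyne into the ring would raise the barrier above that of an all-alkene vinyl ether. Nothing at the pivot should lower the barrier dramatically. For the overall energy, the forecaster reasoned that gaining a strong carbonyl pi bond and a carbon-carbon sigma bond should release energy. It expected the allene to leave a smaller driving force than the all-alkene case.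

Now to your question. Energies are given in electronic energy at ωB97M-V/def2-TZVP//B3LYP-D3(BJ)/def2-SVP in the gas phase, unless something else is named, and a barrier is counted from the reactant at its lowest located minimum.

Counted that way, the climb comes out as a 31.1 kcal/mol barrier in electronic energy above the reactant at its lowest located minimum at ωB97M-V/def2-TZVP//B3LYP-D3(BJ)/def2-SVP in the gas phase. The blind forecast of 31.0 kcal/mol for the barrier in electronic energy above the reactant at its lowest located minimum at ωB97M-V/def2-TZVP//B3LYP-D3(BJ)/def2-SVP in the gas phase came out 0.1 kcal/mol too low, which counts as a hit.

There is a second place to start from: the minimum at the reactant end of the path. Counting from that minimum, the calculation arrives at a 30.0 kcal/mol barrier in electronic energy above the minimum at the reactant end of the path at ωB97M-V/def2-TZVP//B3LYP-D3(BJ)/def2-SVP in the gas phase.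

Next comes the level of theory. Keeping the structures of the saddle point and of the minima on both sides as B3LYP-D3(BJ)/def2-SVP gave them, the barrier in electronic energy above the reactant at its lowest located minimum in the gas phase is 26.8 kcal/mol at B3LYP-D3(BJ)/def2-SVP, 31.2 kcal/mol at M06-2X/6-311+G(d,p), 27.0 kcal/mol at PBE0-D3(BJ)/def2-TZVP, 30.7 kcal/mol at ωB97X-D/6-311+G(d,p) and 31.1 kcal/mol at ωB97M-V/def2-TZVP.

Now read these as shifts from the geometry's own level. Going from B3LYP-D3(BJ)/def2-SVP to M06-2X/6-311+G(d,p)//B3LYP-D3(BJ)/def2-SVP, in electronic energy in the gas phase, raises the barrier, counted from the reactant at its lowest located minimum, by 4.4 kcal/mol, and going from B3LYP-D3(BJ)/def2-SVP to ωB97X-D/6-311+G(d,p)//B3LYP-D3(BJ)/def2-SVP, in electronic energy in the gas phase, raises the barrier, counted from the reactant at its lowest located minimum, by 3.9 kcal/mol. For the remaining functional, going from B3LYP-D3(BJ)/def2-SVP to PBE0-D3(BJ)/def2-TZVP//B3LYP-D3(BJ)/def2-SVP, in electronic energy in the gas phase, moves the barrier, counted from the reactant at its lowest located minimum, by 0.2 kcal/mol, which counts as about the same.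

Finally, consider where the step leads. The path ends with a -21.6 kcal/mol reaction energy in electronic energy between the minima at the two ends of the path at ωB97M-V/def2-TZVP//B3LYP-D3(BJ)/def2-SVP in the gas phase. The calculation also has a -22.8 kcal/mol reaction energy in electronic energy between the minima at the two ends of the path at B3LYP-D3(BJ)/def2-SVP in the gas phase. Separate molecules give a -22.7 kcal/mol reaction energy in electronic energy between the separate, relaxed molecules of the two sides at ωB97M-V/def2-TZVP//B3LYP-D3(BJ)/def2-SVP in the gas phase. The blind forecast of -15.0 kcal/mol for the reaction energy in electronic energy between the separate, relaxed molecules of the two sides at ωB97M-V/def2-TZVP//B3LYP-D3(BJ)/def2-SVP in the gas phase came out 7.7 kcal/mol too high.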